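Which bonds change in this step, and what does its barrier read in two kinds of calculation, set beside the other steps of its class?

Two groups sit on neighbouring ring carbons in `C[B:3](C)[C@H:5]1[CH:4]=[CH:9][CH:1]=[C:8]1CC#N>>C[B:3](C)[C@@:8]1(CC#N)[CH:5]=[CH:4][CH:9]=[CH:1]1`: a dimethylboryl group on C5 and a cyanomethyl group on C8. The step drawn here, read from left to right, is a [1,5]-sigmatropic shift of a boryl group around a cyclopentadiene ring.

The reactant is built on a five-membered ring of carbon atoms, which runs C5, C4, C9, C1, C8 and closes back to C5. Its two double bonds are C9-C4 and C8-C1. C5 is the one saturated ring carbon, and it bears B3, a hydrogen atom and its ring neighbours C4 and C8. B3 carries two methyl groups and has three bonds to carbon as drawn. C8 carries the cyanomethyl group, a methylene joined to a cyano group. C4, C9 and C1 each carry one hydrogen atom.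

Two sigma bonds are at stake in this step, both at boron. B3-C5 breaks. B3-C8 forms. The four ring bonds between C5 and C8 on the far side of the ring also change. C8-C1 drops to a single bond. C9-C4 drops to a single bond. C5-C4 rises to a double bond. C1-C9 rises to a double bond.

The saturated ring carbon of the product `C[B:3](C)[C:8]1(CC#N)[CH:5]=[CH:4][CH:9]=[CH:1]1` is C8, which bears B3, the cyanomethyl group, C5 and C1. C5 keeps its hydrogen atom as a ring carbon of a new double bond.

On geometries from B3LYP-D3(BJ)/def2-SVP throughout: electronic energies in the gas phase, with barriers from the reactant at its lowest located minimum. This step's barrier reads 8.3 kcal/mol at B3LYP-D3(BJ)/def2-SVP and 9.0 kcal/mol at B3LYP-D3(BJ)/def2-TZVP, a move by +0.7 kcal/mol. Its class, 46 steps computed alike, has a median of +0.7 kcal/mol for that change, with eight of ten from +0.3 kcal/mol to +0.9 kcal/mol: this step lies inside that span. Add the class's median to a barrier at B3LYP-D3(BJ)/def2-SVP: in eight of ten or more of these steps the sum lay within 0.4 kcal/mol of the barrier at B3LYP-D3(BJ)/def2-TZVP; on a next step of the class allow for as much. For this step too the sum came within the allowance: 9.0 kcal/mol, 0.0 kcal/mol from its barrier at B3LYP-D3(BJ)/def2-TZVP; without the median added the miss is 0.7 kcal/mol; this step is itself among the 46 steps counted.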